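I start with the drawing. `CC[C:1]#[N+:7][O-:9].C[C:6](Br)=[CH2:8]>>CC[C:1]1=[N:7][O:9][CH2:8][C@@:6]1(C)Br` C1 carries an ethyl group and is triply bonded to N7. N7 bears a positive charge and holds O9, which bears a negative charge. In the other partner, C6 carries a methyl group and a bromine atom, and it is double-bonded to C8, a methylene end. The step drawn here, read from left to right, is a 1,3-dipolar cycloaddition of a nitrile oxide to an alkene.

I read off the changes. Two bonds form: C1-C6 and O9-C8. C6-C8 drops to a single bond, and C1-N7 drops to a double bond. The product ring has five atoms: C1, N7, O9, C8 and C6. The bromine atom and the methyl group stay on C6, and the ethyl group stays on C1.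

Now the open questions. How high is the saddle point of this step? Which kind of energy do I quote? From which zero do I count? I fix my terms before I touch a number: unless the sentence names something else, read every energy as electronic energy at ωB97M-V/def2-TZVP on geometries from B3LYP-D3(BJ)/def2-SVP in the gas phase and every barrier as measured from the separated molecules.

I begin with the bare electronic energy: this step has a barrier that comes to 16.8 kcal/mol in electronic energy above the separated molecules at ωB97M-V/def2-TZVP//B3LYP-D3(BJ)/def2-SVP in the gas phase.

I go through the kinds of energy one at a time. Zero-point energy is the vibrational energy that a molecule keeps even in its lowest vibrational state. With that term included, I get a barrier that comes to 17.7 kcal/mol in electronic energy with zero-point energy above the separated molecules at ωB97M-V/def2-TZVP//B3LYP-D3(BJ)/def2-SVP in the gas phase. Going from electronic energy to electronic energy with zero-point energy at B3LYP-D3(BJ)/def2-SVP in the gas phase moves the barrier, counted from the separated molecules, by 0.9 kcal/mol: the two values count as about the same.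

Next I get a barrier that comes to 17.1 kcal/mol in enthalpy above the separated molecules at ωB97M-V/def2-TZVP//B3LYP-D3(BJ)/def2-SVP in the gas phase.

Then the step has a barrier that comes to 30.7 kcal/mol in free energy (harmonic, 1 atm) above the separated molecules at ωB97M-V/def2-TZVP//B3LYP-D3(BJ)/def2-SVP in the gas phase. Going from electronic energy to free energy (harmonic, 1 atm) at B3LYP-D3(BJ)/def2-SVP in the gas phase raises the barrier, counted from the separated molecules, by 13.9 kcal/mol.

What about the low modes? Treating them differently, I get a barrier that comes to 31.1 kcal/mol in free energy (low modes after Grimme, 1 atm) above the separated molecules at ωB97M-V/def2-TZVP//B3LYP-D3(BJ)/def2-SVP in the gas phase.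

I change the standard state now. The harmonic treatment gives a barrier that comes to 28.8 kcal/mol in free energy (harmonic, 1 M) above the separated molecules at ωB97M-V/def2-TZVP//B3LYP-D3(BJ)/def2-SVP in the gas phase. The treatment after Grimme gives a barrier that comes to 29.2 kcal/mol in free energy (low modes after Grimme, 1 M) above the separated molecules at ωB97M-V/def2-TZVP//B3LYP-D3(BJ)/def2-SVP in the gas phase.

All of these count from the separated molecules. Where else can the count start? I read the same saddle point from a second zero and get a barrier that comes to 22.5 kcal/mol in electronic energy above the complex of the two partners at ωB97M-V/def2-TZVP//B3LYP-D3(BJ)/def2-SVP in the gas phase. Free energy from that zero gives a barrier that comes to 25.4 kcal/mol in free energy (harmonic, 1 atm) above the complex of the two partners at ωB97M-V/def2-TZVP//B3LYP-D3(BJ)/def2-SVP in the gas phase.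

Where does the step lead? The path has a reaction energy of -34.2 kcal/mol in electronic energy between the minima at the two ends of the path at B3LYP-D3(BJ)/def2-SVP in the gas phase. The path also has a reaction energy of -41.4 kcal/mol in electronic energy between the minima at the two ends of the path at ωB97M-V/def2-TZVP//B3LYP-D3(BJ)/def2-SVP in the gas phase.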